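`C[c:9]1[n:3][n:1](-c2ccc(C#N)cc2)[c:8](=O)[o:5]1>>C[C:9]#[N+:3][N-:1]c1ccc(C#N)cc1.O=[C:8]=[O:5]`

`C[c:9]1[n:3][n:1](-c2ccc(Cl)cc2)[c:8](=O)[o:5]1>>C[C:9]#[N+:3][N-:1]c1ccc(Cl)cc1.O=[C:8]=[O:5]`

Taken from left to right as drawn, each of the two reactions is a loss of carbon dioxide from a 1,3,4-oxadiazol-2(3H)-one to a nitrile imine.

Same in both: the left-hand side is a five-membered ring of C9, N3, N1, C8 and O5, with a methyl group on C9, an exocyclic oxygen double-bonded to C8 and an aryl group on N1. The right-hand side of each reaction is two molecules. One is carbon dioxide, made up of C8, O5 and the exocyclic oxygen. The other is an open chain running from the methyl group through C9, N3 and N1 to the aryl group, with a formal plus charge on N3 and a formal minus charge on N1.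

Bonds gone, for both members: C9-O5 and N1-C8. No new pair of atoms is bonded on the right-hand side. What it has in their place are stronger links between atoms already joined: C9-N3 is drawn as a triple bond, and C8-O5 rises to a double bond.

The one changed group is the substituent on the phenyl ring: a cyano group in the 4-cyanophenyl member, a chlorine atom in the 4-chlorophenyl member. On both sides of both reactions, that phenyl ring is bonded to N1, and the substituent stands on the para carbon. It is neither on an atom whose bonds change nor next to one, because the phenyl ring lies between it and N1.

The same structures, those optimised at B3LYP-D3(BJ)/def2-SVP, are used at both levels; only the level changes; the reaction energies stay electronic and in the gas phase; right-hand side less left-hand side, taken between the separate, relaxed molecules of the two sides: that is either member's reaction energy; reaction energies are ranked with their signs, the more negative being the lower, and not ranked at 1.0 kcal/mol or less apart.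

The 4-cyanophenyl member's reaction energy at B3LYP-D3(BJ)/def2-SVP amounts to 42.9 kcal/mol, the 4-chlorophenyl member's to 44.4 kcal/mol; the 4-cyanophenyl member's reaction energy is the lower of the two, by 1.5 kcal/mol.

At ωB97M-V/def2-TZVP the 4-cyanophenyl member shows a reaction energy of 46.9 kcal/mol, the 4-chlorophenyl member one of 48.9 kcal/mol; the difference comes to 2.0 kcal/mol, and the lower value belongs to the 4-cyanophenyl member.

The difference, the 4-chlorophenyl member's reaction energy less the 4-cyanophenyl member's, is itself a reaction energy: that of a formal exchange, the 4-chlorophenyl member's reaction run forwards and the 4-cyanophenyl member's run backwards.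

The 4-cyanophenyl member's reaction energy shifts by +4.0 kcal/mol between B3LYP-D3(BJ)/def2-SVP and ωB97M-V/def2-TZVP; the 4-chlorophenyl member's shifts by +4.5 kcal/mol; the difference was +1.5 kcal/mol and becomes +2.0 kcal/mol: a change of 0.5 kcal/mol.

Within the class (86 counted pairs from 41 reactions), one reaction energy shifts by 4.2 kcal/mol and a pair's difference by 0.2 kcal/mol (median sizes); in eight pairs out of ten the difference changes by 0.6 kcal/mol at most; 49 pairs can be ranked at B3LYP-D3(BJ)/def2-SVP, and at ωB97M-V/def2-TZVP the ranking is unchanged in 49, reversed in none and lost, as too close, in none; this pair was itself counted for the class.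

Given a further pair from this class, the difference at B3LYP-D3(BJ)/def2-SVP is kept as the estimate at ωB97M-V/def2-TZVP, with 0.6 kcal/mol either way covering eight cases out of ten; of the 49 ranked pairs the ranking survives in 49; single reaction energies are shifted at least twice as much, 4.2 kcal/mol against 0.2 kcal/mol in the median; the accuracy of either level is not what these counts test.

Carried over unchanged, this pair's difference would be off by 0.5 kcal/mol, within the 0.6 kcal/mol allowed; at B3LYP-D3(BJ)/def2-SVP as at ωB97M-V/def2-TZVP, the lower reaction energy belongs to the 4-cyanophenyl member.

How often such an estimate holds was counted on some computed cases of the class; for further cases it may hold less often.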